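`O=[C:6]1[C@H:8]2[CH:2]=[CH:5][C@@:3](C(F)(F)F)([O:7]1)[C:4](CO)=[CH:10]2>>O=[C:6]=[O:7].OC[c:4]1[c:3](C(F)(F)F)[cH:5][cH:2][cH:8][cH:10]1`

`C[C@:3]12[CH:5]=[CH:2][C@H:8]([C:6](=O)[O:7]1)[CH:10]=[C:4]2CO>>C[c:3]1[cH:5][cH:2][cH:8][cH:10][c:4]1CO.O=[C:6]=[O:7]`

As drawn, from left to right, either reaction is a retro-Diels-Alder loss of carbon dioxide from the bicyclic adduct of a 2-pyrone and an alkyne.

The same bicyclic skeleton reacts in the trifluoromethyl member and in the methyl member, and each label marks the same position in both. The bridgehead atoms C3 and C8 are linked by three bridges of two atoms each: C5 and C2, joined by a double bond; C4 and C10, also joined by a double bond; and O7 and C6, where C6 carries a carbonyl oxygen. Each of the three rings of the skeleton has six members. C8 bears a hydrogen, and C4 bears a hydroxymethyl group. Two bonds break, C8-C6 and C3-O7, and no new bond forms between atoms that were apart. O7-C6 rises to a double bond. C8-C2, C8-C10, C5-C3 and C3-C4 gain double-bond character, while C2-C5 and C10-C4, drawn double in the reactant, become bonds of a benzene ring. The one group that is changed stands on C3: a trifluoromethyl group in the trifluoromethyl member, a methyl group in the methyl member. C3 is an end of the breaking C3-O7 bond. The changed group is bonded directly to this reacting atom. The products are carbon dioxide, from C6 and O7 with the carbonyl oxygen, and a benzene ring carrying the hydroxymethyl group on C4 and the changed group on the neighbouring C3.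

Which barrier is the lower is said only for gaps over 1.0 kcal/mol; every barrier below is an electronic energy at B3LYP-D3(BJ)/def2-SVP; the energies in both media rest on the geometries optimised in the gas phase; both members' barriers are counted from the reactant at its lowest located minimum. For the trifluoromethyl member the barrier in the gas phase is 15.8 kcal/mol, for the methyl member it is 11.9 kcal/mol: the methyl member has the lower barrier, by 3.9 kcal/mol. The barriers in a conductor-like polarizable continuum model of toluene are 15.4 kcal/mol for the trifluoromethyl member and 11.3 kcal/mol for the methyl member; the methyl member's is the lower by 4.1 kcal/mol. Set against the gas phase, the conductor-like model of toluene moves the trifluoromethyl member's barrier by -0.4 kcal/mol and the methyl member's by -0.6 kcal/mol; the gap, the methyl member's barrier less the trifluoromethyl member's, goes from -3.9 kcal/mol to -4.1 kcal/mol: a move of 0.2 kcal/mol. Over 329 counted pairs, made of 247 reactions of this class, the sizes of the moves have these medians: 0.5 kcal/mol for a barrier, 0.2 kcal/mol for a gap; for eight of ten gaps the move is 0.4 kcal/mol or less; of the 129 pairs whose gap is called in the gas phase, the order in the conductor-like model of toluene is the same in 115, the reverse in none and too close to call in 14; the class's count takes in this pair too. Where a further pair of the class comes in, the gap in the gas phase stands for the gap in the conductor-like model of toluene, give or take 0.4 kcal/mol in eight cases of ten; against a gap's 0.2 kcal/mol, a barrier's own median move is 0.5 kcal/mol: twice as much or more; these numbers leave aside how near the continuum model comes to the truth. With 0.2 kcal/mol, the move of this pair's gap lies within the allowance of 0.4 kcal/mol; and the order stands: the lower barrier is the methyl member's in the gas phase and in the conductor-like model of toluene.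

How often such an estimate holds was counted on some computed cases of the class; for further cases it may hold less often.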